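`[BH3-:6][NH3+:5].CC(C)(OC(F)(F)F)[CH:1]=[O:2]>>[BH2:6][NH2:5].CC(C)(OC(F)(F)F)[CH2:1][OH:2]`

`[BH3-:6][NH3+:5].CC(C)(c1ccncc1)[CH:1]=[O:2]>>[BH2:6][NH2:5].CC(C)(c1ccncc1)[CH2:1][OH:2]`

One class holds both reactions shown: taken from left to right as drawn, either one is a transfer of two hydrogens from an amine borane to a carbonyl group.

Both members have the same amine borane on the left-hand side, with H6 on boron B6 and H5 on nitrogen N5, and the same boron-nitrogen molecule on the right-hand side, which carries neither of these two hydrogens. The other molecule on the left-hand side of each member is an aldehyde, with C1 double-bonded to O2; the other molecule on the right-hand side is the corresponding primary alcohol. Two bonds are new on the right-hand side: H6-C1 and H5-O2. Two bonds of the left-hand side are gone: H5-N5 and B6-H6. C1-O2 drops to a single bond. The one group changed from member to member stands on the carbon next to C1, a carbon that also bears two methyl groups. In the trifluoromethoxy member, this carbon holds the trifluoromethoxy group through its oxygen atom; in the 4-pyridyl member, it holds the pyridine ring through the ring carbon opposite the ring nitrogen. On both sides of each reaction the group keeps this place next to C1, and none of its own bonds changes.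

Reactants and products keep the structures optimised at B3LYP-D3(BJ)/def2-SVP, at whichever level their energy is computed; what is compared throughout is the electronic reaction energy in the gas phase; either member's reaction energy is a difference between the separate, relaxed molecules of the two sides: right-hand side less left-hand side; two reaction energies within 1.0 kcal/mol of each other are too close to call; otherwise the more negative one is named as the lower.

At B3LYP-D3(BJ)/def2-SVP, -25.6 kcal/mol is computed as the reaction energy of the trifluoromethoxy member, -22.7 kcal/mol as that of the 4-pyridyl member: a difference of 2.9 kcal/mol, and the trifluoromethoxy member lies lower.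

For the reaction energy at ωB97M-V/def2-TZVP the calculation returns -26.9 kcal/mol for the trifluoromethoxy member and -24.6 kcal/mol for the 4-pyridyl member; the two differ by 2.3 kcal/mol, with the trifluoromethoxy member the lower.

On paper, the 4-pyridyl member's reaction forwards and the trifluoromethoxy member's backwards add up to an exchange, whose energy is the 4-pyridyl member's reaction energy less the trifluoromethoxy member's.

Between B3LYP-D3(BJ)/def2-SVP and ωB97M-V/def2-TZVP the shifts in reaction energy are -1.3 kcal/mol for the trifluoromethoxy member, -1.9 kcal/mol for the 4-pyridyl member; the difference between the two changes by 0.6 kcal/mol, from +2.9 kcal/mol to +2.3 kcal/mol.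

For 271 pairs from 249 reactions of the class, the median sizes are 1.7 kcal/mol for the shift of a reaction energy and 0.5 kcal/mol for the change of a difference; in eight pairs out of ten the change stays at 1.3 kcal/mol or less; a lower member is named at B3LYP-D3(BJ)/def2-SVP in 198 pairs; at ωB97M-V/def2-TZVP that member stays lower in 183, gives way in none, and the call is too close in 15; that count includes this pair.

On a further pair from this class, take the difference as it stands at B3LYP-D3(BJ)/def2-SVP and use that value at ωB97M-V/def2-TZVP: eight pairs out of ten stay within 1.3 kcal/mol; the ranking is kept in 183 of 198 ranked pairs; for a single reaction energy the median shift is 1.7 kcal/mol, two times the difference's 0.5 kcal/mol or more; what is measured is the change of level, not the error of either level.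

In this pair the difference changes by 0.6 kcal/mol, within the rule's 1.3 kcal/mol; the ranking is the same both times: the trifluoromethoxy member lies lower at B3LYP-D3(BJ)/def2-SVP and at ωB97M-V/def2-TZVP.

How often such an estimate holds was counted on some computed cases of the class; for further cases it may hold less often.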